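Take your seat at the reactant end of the path, where every bond stands as drawn, and read the step with me: `COC(=O)[C:4]#[N+:5][O-:6].c1coc([C:8]#[N:2])n1>>COC(=O)[c:4]1[n:5][o:6][c:8](-c2ncco2)[n:2]1`. Start on the left of the arrow. You see a chain of three atoms, C4, N5 and O6. C4 is joined to N5 by a triple bond and carries the ester group. N5 bears the formal positive charge, and O6 bears the formal negative charge and is bonded to N5 alone. Now turn to the second molecule. There C8 is joined to N2 by a triple bond, and C8 carries a ring that holds one oxygen and one nitrogen.

The step drawn here, read from left to right, is a 1,3-dipolar cycloaddition of a nitrile oxide to a cyano group.

Now compare the two sides of the arrow. On the right you find C4 bonded to N2 and O6 bonded to C8, so two bonds form, C4-N2 and O6-C8. Follow the new ring with your finger: C4, N5, O6, C8, N2, and back to C4. The ester group stays on C4, and the other ring stays on C8. C4-N5 and N2-C8 are drawn as triple bonds on the left and stand inside the new ring on the right.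

Two conventions, and then we walk. Unless something else is named, an energy here is an electronic energy at B3LYP-D3(BJ)/def2-SVP in the gas phase and a barrier is counted from the complex of the two partners. Bond orders are Wiberg bond orders in the IAO basis.

Now put your eye on the pairs C4-N2 and O6-C8: the point at 26% of the stretch of the path in which the bonds change has an electronic energy at B3LYP-D3(BJ)/def2-SVP in the gas phase of 18.8 kcal/mol above the complex of the two partners, with 2.02 Å for C4-N2 (bond order 0.30), 2.40 Å for O6-C8 (0.14). Where does the transition state lie? 29% of the stretch of the path in which the bonds change lies before the transition state. How high is that saddle point? The calculation gives you a barrier that comes to 19.0 kcal/mol in electronic energy above the complex of the two partners at B3LYP-D3(BJ)/def2-SVP in the gas phase. Beside it stands a barrier that comes to 20.7 kcal/mol in electronic energy above the complex of the two partners at ωB97M-V/def2-TZVP//B3LYP-D3(BJ)/def2-SVP in the gas phase. And how far have the two forming bonds come at that point? At the transition state the two forming bonds stand, on average, at 21% of their change in bond order; under 40% counts as early and over 60% as late, so it is early; the per cent of the stretch measures something else, the place on the way.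

Do the two new bonds change together or one after the other? Along the path O6-C8 lags behind C4-N2. Put figures on that: C4-N2 reaches half of its change at 43% of the stretch of the path in which the bonds change, and O6-C8 reaches half of its change at 70% of that stretch. As for the profile, the path runs in one stage.

Go on to the close of the stretch and return to C4-N2 and O6-C8: the point at 99% of the stretch of the path in which the bonds change has an electronic energy at B3LYP-D3(BJ)/def2-SVP in the gas phase of 35.6 kcal/mol below the complex of the two partners, with 1.39 Å for C4-N2 (bond order 1.20), 1.44 Å for O6-C8 (1.04). At 99% of that stretch the path is not yet at its end: the energy there lies 10.8 kcal/mol above the minimum at the product end of the path. For the whole step the calculation finds a -46.4 kcal/mol reaction energy in electronic energy between the minima at the two ends of the path at B3LYP-D3(BJ)/def2-SVP in the gas phase.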